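Let us put the step on the board: `C(C[N:7]1[C@H](C(N2[C@@H]3[C@H](C[C@H]2C#N)C3)=O)C(CC1)(C)C)C[CH2:4][Br:8]>>[C@@H]12[C@@H](C1)C[C@H](N2C(=O)[C@@H]1C(CC[N+:7]21[CH2:4]CCC2)(C)C)C#N.[Br-:8]`.

The forecaster reasoned that N7 would attack C4 from the back side and expel bromide. As drawn, the step is a displacement of bromide by an amine of the same chain, which closes a ring. We see that N7-C4 forms and C4-Br8 breaks. The product on the right has a new five-membered ring and a formal positive charge, with bromide beside it.

Now let us follow the forecaster's thinking toward a barrier. The forecaster reasoned that a neutral molecule here gives two separated opposite charges in the gas phase, and it expected the climb to work against that separation. The four-carbon tether should bring C4 near the lone pair of N7, but it should also bend the alignment of nitrogen, carbon and bromine somewhat away from linear. N7 was thought to be a fairly hindered nucleophile, and the forecaster judged the nearby amide to reduce its basicity slightly. These effects should raise the barrier a little. The forecaster argued that the large polarizable molecule should stabilize the developing charges through its polar amide and cyano groups. The forecaster assumed that an unhindered primary C4 and a good leaving group would help as well.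

On the geometry, the forecaster pictured a late transition state, since ionic character would have to develop before the energy turns over. C4-Br8 should therefore be greatly stretched from its usual length. N7-C4 should be fairly advanced but clearly longer than a finished bond, and the forecaster reasoned that the ring around nitrogen would keep it there.

Now we turn to the calculation. Gas-phase electronic energy is meant, counted from the starting minimum. Behind structures and energies stands a neural network potential, OrbMol v2.

How high is the climb? For this step the calculation returns a 25.8 kcal/mol barrier. The blind guess of 25.0 kcal/mol for the barrier lies 0.8 kcal/mol under the calculated value. Beside it we write a reaction energy of -8.4 kcal/mol between the minima at either end, the products staying together as an ion pair. The barrier rests on one starting conformer.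

Now we look at the bonds themselves. Wiberg bond orders are those of GFN2-xTB. On the board we have N7-C4 with a bond order of 0.31 in the transition structure and C4-Br8 with a bond order of 0.56. These bond orders put the transition state earlier than the forecaster pictured.

We turn to the lengths, taking C4-Br8 as the bond that breaks. Our next two entries are a C4-Br8 distance of 1.95 Å at the path's reactant end and a C4-Br8 distance of 2.49 Å in the transition state. The guess of 2.60 Å for C4-Br8 is 0.11 Å longer than the calculated value.

That leaves N7-C4, the new bond. Here we note an N7-C4 separation of 1.51 Å at the path's end and an N7-C4 distance of 2.06 Å at the saddle point. The guess of 2.05 Å for N7-C4 is 0.01 Å shorter than the calculated value. The potential was built to copy ωB97M-V with def2-TZVPD.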